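`C[C:9](=[CH2:2])[CH2:7][S:1][C:4]#[N:3]>>C[C:9]([CH2:2][N:3]=[C:4]=[S:1])=[CH2:7]`

`C[Si](C)(C)O[C:9](=[CH2:2])[CH2:7][S:1][C:4]#[N:3]>>C[Si](C)(C)O[C:9]([CH2:2][N:3]=[C:4]=[S:1])=[CH2:7]`

The two reactions shown share their class: either one, taken from left to right as drawn, is a [3,3]-sigmatropic rearrangement of an allylic cyanate or thiocyanate to an isocyanate or isothiocyanate.

Both reactions share one core: a three-carbon unit of C2, C9 and C7, and a three-atom unit of S1, C4 and N3. On the left-hand side of the methyl member and of the trimethylsiloxy member alike stands an allylic thiocyanate: the methylene carbon C7 is bonded to S1, S1 is bonded to C4, C4 is triply bonded to N3, and C9 is doubly bonded to the terminal methylene carbon C2. On the right-hand side stands the isothiocyanate, in which C2 carries N3 and the chain of N3, C4 and S1 ends in sulfur. The new bond N3-C2 forms, and S1-C7 breaks. C4-S1 rises to a double bond, as does C7-C9, and C7 is now the terminal methylene carbon. C9-C2 drops to a single bond. N3-C4, triple on the left-hand side, is drawn double on the right-hand side. One group differs: the methyl member has a methyl group on C9, and the trimethylsiloxy member has a trimethylsiloxy group, joined to C9 through oxygen. On each side that group stands on C9, an atom whose bonds to C2 and C7 change, next to the two carbons of the bonds that form and break.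

For both members the reaction energy is taken between the reactant and the product, each at its lowest located minimum, right-hand side less left-hand side; a difference of 1.0 kcal/mol or less is too close to call; above that, the lower reaction energy is the more negative or less positive one; the four numbers rest on the structures optimised at B3LYP-D3(BJ)/def2-SVP; only the level changes; the reaction energies stay electronic and in the gas phase.

The reaction energies at B3LYP-D3(BJ)/def2-SVP are -11.6 kcal/mol (the methyl member) and -12.7 kcal/mol (the trimethylsiloxy member); the two differ by 1.1 kcal/mol, with the trimethylsiloxy member the lower.

Taken at B3LYP-D3(BJ)/def2-TZVP, the reaction energy is -7.0 kcal/mol in the methyl member's case and -8.0 kcal/mol in the trimethylsiloxy member's, 1.0 kcal/mol from each other: no lower member is named.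

On paper, the trimethylsiloxy member's reaction forwards and the methyl member's backwards add up to an exchange, whose energy is the trimethylsiloxy member's reaction energy less the methyl member's.

The shifts from B3LYP-D3(BJ)/def2-SVP to B3LYP-D3(BJ)/def2-TZVP are +4.6 kcal/mol (the methyl member) and +4.7 kcal/mol (the trimethylsiloxy member); the difference reads -1.1 kcal/mol at B3LYP-D3(BJ)/def2-SVP and -1.0 kcal/mol at B3LYP-D3(BJ)/def2-TZVP and so changes by 0.1 kcal/mol.

For this class the count runs over 206 pairs, which draw on 148 reactions: a pair's difference changes by a median of 0.4 kcal/mol, against 2.3 kcal/mol for a reaction energy alone, both as sizes; in eight pairs out of ten the change is 0.8 kcal/mol or less; of 152 pairs with a lower member at B3LYP-D3(BJ)/def2-SVP, that member is still the lower at B3LYP-D3(BJ)/def2-TZVP in 145, the other one in none, and the call is too close in 7; that count includes this pair.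

If the pair is a new one of this class, the difference at B3LYP-D3(BJ)/def2-TZVP can be put equal to the one at B3LYP-D3(BJ)/def2-SVP, a rule that is off by 0.8 kcal/mol or less eight times out of ten; the ranking is kept in 145 of 152 ranked pairs; single reaction energies are shifted at least twice as much, 2.3 kcal/mol against 0.4 kcal/mol in the median; the 0.8 kcal/mol reflects how the differences scatter, not how accurate either level is.

In this pair the difference changes by 0.1 kcal/mol, within the rule's 0.8 kcal/mol; the trimethylsiloxy member lies lower at B3LYP-D3(BJ)/def2-SVP, while at B3LYP-D3(BJ)/def2-TZVP no lower member can be named.

How often such an estimate holds was counted on some computed cases of the class; for further cases it may hold less often.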